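A dimethylboryl group and a para-fluorophenyl group sit on neighbouring carbons of a five-membered ring in the reactant of `C[B:4](C)[C@@H:8]1[CH:6]=[CH:5][CH:3]=[C:7]1c1ccc(F)cc1>>C[B:4](C)[C@:7]1(c2ccc(F)cc2)[CH:8]=[CH:6][CH:5]=[CH:3]1`. As drawn, from left to right, this step is a [1,5]-sigmatropic shift of a boryl group around a cyclopentadiene ring.

Where exactly do the two groups stand in the reactant? The boron atom B4 bears two methyl groups and is bonded to C8. C8 also carries one hydrogen atom and has two ring neighbours, C6 and C7, each joined to it by a single bond. The para-fluorophenyl group stands on C7, a ring carbon with no hydrogen atom. The fluorine atom lies on the aryl ring, para to C7. C3, C5 and C6 each carry one hydrogen atom and no other substituent, in the reactant and in the product.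

Which double bonds does the ring hold? Two are drawn, C5-C6 and C7-C3, and a single bond joins C3 to C5. C8 is the saturated ring carbon.

What happens at boron? B4-C8 breaks and B4-C7 forms, so boron passes from C8 to its ring neighbour C7. Both methyl groups stay on boron.

What happens in the ring? C7-C3 drops to a single bond and C5-C6 drops to a single bond. C8-C6 rises to a double bond and C3-C5 rises to a double bond. The ring bond between C7 and C8 is drawn single on both sides.

What is new in the product? Its saturated ring carbon is C7, which now bears both the boryl group and the para-fluorophenyl group, and C8 now bears one hydrogen atom and a double bond to C6.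

The geometries come from B3LYP-D3(BJ)/def2-SVP; the barriers, electronic energies in the gas phase, count from the reactant at its lowest located minimum. 9.6 kcal/mol at B3LYP-D3(BJ)/def2-SVP, 10.3 kcal/mol at B3LYP-D3(BJ)/def2-TZVP: this step's barrier moves by +0.7 kcal/mol between the two. The class's own record, 38 steps computed alike: a median move of +0.7 kcal/mol, eight of ten from +0.3 kcal/mol to +0.9 kcal/mol: this step lies inside that span. In eight of ten or more of these steps the class's median, added to the barrier at B3LYP-D3(BJ)/def2-SVP, gave the barrier at B3LYP-D3(BJ)/def2-TZVP to within 0.4 kcal/mol: on a next step of the class computed alike allow for that much. For this step the sum is 10.3 kcal/mol and the barrier at B3LYP-D3(BJ)/def2-TZVP 10.3 kcal/mol: 0.0 kcal/mol apart, within the allowance; without the median added the miss is 0.7 kcal/mol; this step is itself among the 38 steps counted.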